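Start with what sits on the atoms in `C[C:1](=[O:6])[C:10](c1ccccn1)=[C:8]=[O:5]`. C1 carries a methyl group and the acyl oxygen O6. C1 is joined to C10, and C10 carries a pyridyl ring, attached through the ring carbon next to its nitrogen. C10 is also double-bonded to the ketene carbon C8, and C8 is double-bonded to O5. The partner is propyne, `C[C:4]#[CH:9]`: of its two alkyne carbons, C4 bears a methyl group and C9 bears a hydrogen. So the alkyne has two different ends, and so does the chain that runs from O6 through C1 and C10 to C8.

Each end of that chain has to take a new bond to the alkyne, and there are two ways to pair them. In one path O6-C4 forms and C8-C9 forms, with the substituted carbon at the acyl oxygen: `C[C:1](=[O:6])[C:10](c1ccccn1)=[C:8]=[O:5].C[C:4]#[CH:9]>>C[c:1]1[o:6][c:4](C)[cH:9][c:8](=[O:5])[c:10]1-c1ccccn1`. In the other path O6-C9 forms and C8-C4 forms, with the substituted carbon at the ketene carbon: `C[C:1](=[O:6])[C:10](c1ccccn1)=[C:8]=[O:5].C[C:4]#[CH:9]>>C[c:1]1[o:6][cH:9][c:4](C)[c:8](=[O:5])[c:10]1-c1ccccn1`. The products are `C[c:4]1[cH:9][c:8](=[O:5])[c:10](-c2ccccn2)[c:1](C)[o:6]1` and `C[c:1]1[o:6][cH:9][c:4](C)[c:8](=[O:5])[c:10]1-c1ccccn1`, each a six-membered ring. O6 is the ring oxygen in both, and C8 keeps O5. The alkyne's methyl group stands on the carbon bonded to O6 in one ring and on the carbon bonded to C8 in the other.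

What would one look for from the structures alone? The forecaster reasoned that C8 would be the electrophilic end of the chain, with its cumulated carbonyl and the pyridyl ring beside it. It thought that O6 would be the nucleophilic end. The forecaster argued that the methyl group on C4 would push electron density toward C9 and that C9 would be the more nucleophilic alkyne end. It reasoned that C4 would better accept electron density and better carry any developing positive character. The forecaster expected that C9 would pair with C8 and that C4 would pair with O6. The forecaster thought that the alkyne methyl and the pyridyl ring would get in each other's way if C4 came up to C8. It expected that a methyl beside O6 would meet a more open region. The forecaster judged that the carbon-carbon bond at C8 would dominate the transition state, so both arguments would act on that one bond. The forecaster expected that the path with the substituted carbon at the acyl oxygen would have the lower barrier, and it guessed a figure for the gap between the two.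

What follows is electronic energy at ωB97M-V/def2-TZVP on geometries from B3LYP-D3(BJ)/def2-SVP in the gas phase wherever nothing else is named, with each barrier counted from the separated molecules. The blind forecast that the substituted carbon at acyl oxygen path would have the lower barrier holds: the barrier in electronic energy above the separated molecules at ωB97M-V/def2-TZVP//B3LYP-D3(BJ)/def2-SVP in the gas phase on the substituted carbon at ketene carbon path, 28.0 kcal/mol, is higher than that on the substituted carbon at acyl oxygen path, 23.3 kcal/mol. On the size of the separation, the blind forecast of 4.0 kcal/mol for the gap by which the substituted carbon at acyl oxygen path would lie below the other, both barriers taken in electronic energy above the separated molecules at ωB97M-V/def2-TZVP//B3LYP-D3(BJ)/def2-SVP in the gas phase, came out 0.7 kcal/mol too small, which counts as a hit.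

Next come the transition states themselves, bond by bond. For these numbers, the bond orders are of Wiberg's kind, in the IAO basis, at B3LYP-D3(BJ)/def2-SVP. For the pairing of C9 with C8 and C4 with O6, C8-C9 stands at 37% of its change in bond order at the transition state of the substituted carbon at acyl oxygen path, and O6-C4 stands at 9% of its change in bond order. C8-C9 is further along than O6-C4 at the transition state of the substituted carbon at acyl oxygen path. Swap the alkyne ends, with C4 at C8 and C9 at O6, and C8-C4 stands at 34% of its change in bond order at the transition state of the substituted carbon at ketene carbon path, while O6-C9 stands at 18% of its change in bond order. At the transition state of the substituted carbon at ketene carbon path, C8-C4 is further along than O6-C9. As for where the saddle points lie along the reaction, the transition state is early in both paths.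

Now the two paths side by side. The substituted carbon at acyl oxygen path is favoured over the substituted carbon at ketene carbon path, of the paths computed: the barrier in electronic energy above the separated molecules at ωB97M-V/def2-TZVP//B3LYP-D3(BJ)/def2-SVP in the gas phase of the substituted carbon at ketene carbon path lies 4.7 kcal/mol above that of the substituted carbon at acyl oxygen path.

What sets the two saddle points apart? On the overall amount of bonding done, the mean share of their change in bond order that the two forming bonds have made at the transition state of the substituted carbon at acyl oxygen path, 23%, and that at the transition state of the substituted carbon at ketene carbon path, 26%, are about the same. Then the balance between the two new bonds: the synchronicity at the transition state of the substituted carbon at acyl oxygen path, 0.38, is smaller than that at the transition state of the substituted carbon at ketene carbon path, 0.70. Turning to the products, the reaction energy in electronic energy between the separate, relaxed molecules of the two sides at ωB97M-V/def2-TZVP//B3LYP-D3(BJ)/def2-SVP in the gas phase on the substituted carbon at ketene carbon path, -54.3 kcal/mol, is higher than that on the substituted carbon at acyl oxygen path, -56.5 kcal/mol. One more look at the barriers, this time with the method used for the geometries: the barrier in electronic energy above the separated molecules at B3LYP-D3(BJ)/def2-SVP in the gas phase on the substituted carbon at ketene carbon path, 21.1 kcal/mol, is higher than that on the substituted carbon at acyl oxygen path, 17.3 kcal/mol.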